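Here is the problem as it is set. Propene and acrylamide react as `C[CH:2]=[CH2:4].N[C:5](=O)[CH:1]=[CH2:6]>>C[CH2:2][CH2:4][C:5](N)=O.[CH:6]#[CH:1]`, giving butanamide and acetylene. How high is the barrier, and how long are the two forming and the two breaking bonds at the transition state? The answer is wanted in the following convention. The saddle point and the energies are the RGD1 data set's: electronic energies at B3LYP-D3/TZVP in the gas phase, each side as the set optimised it, each molecule on its own. The set assigned the saddle point to this reaction with a trained classifier and reports no path followed from it at a DFT level. Bond orders (Wiberg, IAO basis) and IAO charges are ours, at B3LYP-D3(BJ)/def2-SVP on the set's geometries.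

We read the structures. In the reactants C5 is the carbonyl carbon of the amide group, bonded to C1, and H6 sits on C6, the terminal alkene carbon of acrylamide. In the products the former H6 is on C2, the methyl-bearing carbon of propene, and C5 is on C4. So C2-H6 forms and C4-C5 forms, while C6-H6 breaks and C5-C1 breaks. The reacting atoms C2, C4, C5, C1, C6 and H6 form a ring of six atoms at the transition state.

What would one expect from the drawings alone? The forecaster reasoned that H6 is a vinylic hydrogen and should be harder to remove than an allylic one. It reasoned that the bond from the carbonyl carbon to the vinyl carbon is strong and that propene is unactivated, so the barrier should lie above that of a normal ene reaction. For the hydrogen, the forecaster pictured a fairly symmetric transfer, and it expected H6 to sit somewhat closer to the carbon that gives it up.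

Now the height of the climb. The calculation finds an 83.2 kcal/mol barrier above the separate reactants. On that number: the blind forecast of 58.0 kcal/mol for the barrier came out 25.2 kcal/mol too low. Between the two sides we have a reaction energy of 16.9 kcal/mol. For the back reaction that leaves a reverse barrier of 66.3 kcal/mol above the separate products.

Next we ask where the atoms of the ring stand. The optimised saddle point has C2-H6 at 1.35 Å and C4-C5 at 1.66 Å and C6-H6 at 1.27 Å and C5-C1 at 1.79 Å at the transition state. For the new bond to hydrogen, the forecast of 1.45 Å for C2-H6 came out 0.10 Å too long, which counts as a hit. The forecast of 1.35 Å for C6-H6 came out 0.08 Å too long, which counts as a hit.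

How far has each bond come? In bond order, C4-C5 stands at 80% of its change in bond order, and C5-C1 stands at 41% of its change in bond order. For the hydrogen's two bonds, C2-H6 stands at 45% of its change in bond order, and C6-H6 stands at 46% of its change in bond order.

Answer: a barrier of 83.2 kcal/mol above the separate reactants at B3LYP-D3/TZVP; C2-H6 at 1.35 Å and C4-C5 at 1.66 Å and C6-H6 at 1.27 Å and C5-C1 at 1.79 Å at the transition state.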